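`FC(F)[CH2:1][OH:3].N#Cc1cccc([CH:4]=[O:7])c1`

The bonds to make are H1-C4 and H3-O7, the bonds to break are H1-C1 and O3-H3, and you can read all four off the reaction as drawn: `FC(F)[CH2:1][OH:3].N#Cc1cccc([CH:4]=[O:7])c1>>FC(F)[CH:1]=[O:3].N#Cc1cccc([CH2:4][OH:7])c1`. The step drawn here, read from left to right, is an uncatalysed transfer of two hydrogens from an alcohol to a carbonyl group.

Now take the structures one at a time. In `[OH:3][CH2:1]C(F)F`, C1 carries H1, the oxygen O3 with its hydrogen H3, and a carbon with two fluorines on it. In `N#Cc1cccc([CH:4]=[O:7])c1`, C4 is doubly bonded to O7 and sits on a benzene ring that also carries a cyano group. Follow the labels and you can see what has to travel: H1 goes from carbon to carbon, C1 to C4, while H3 goes from oxygen to oxygen, O3 to O7. On the left of the arrow, both hydrogens sit on the alcohol. On the right, both sit on `N#Cc1cccc([CH2:4][OH:7])c1`, with the former H1 on C4 and the former H3 on O7, and `[O:3]=[CH:1]C(F)F` is what remains of the alcohol. You also have two carbon-oxygen bonds to keep in mind: C1-O3 rises to a double bond, and C4-O7 drops to a single bond. The ring, the cyano group and the two fluorines stay as drawn.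

Two conventions will help you with the numbers. Please unless the sentence names something else, read every energy as electronic energy at B3LYP-D3(BJ)/def2-SVP in the gas phase and every barrier as measured from the complex of the two partners. Also, by bond order is meant the Wiberg bond order in the IAO basis.

Now walk the path, and begin by looking at where H1 and H3 stand: 3% of the way along the stretch of the path in which the bonds change, the electronic energy at B3LYP-D3(BJ)/def2-SVP in the gas phase lies 13.7 kcal/mol above the complex of the two partners; H1-C4 measures 1.85 Å (bond order 0.06), H3-O7 measures 1.62 Å (0.11), H1-C1 measures 1.10 Å (0.87), O3-H3 measures 0.98 Å (0.76).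

Where does the transition state lie? The transition state is reached at 48% of the stretch of the path in which the bonds change. And by bond order? The four forming and breaking bonds have made 54% of their change in bond order at the transition state, on average: by that measure (under 40% early, over 60% late) it is central; where it lies on the way, in per cent of the stretch, is another measure.

How high does it stand? In the calculation the climb comes out as a barrier of 35.2 kcal/mol in electronic energy above the complex of the two partners at B3LYP-D3(BJ)/def2-SVP in the gas phase. Beside it stands a barrier of 39.3 kcal/mol in electronic energy above the complex of the two partners at ωB97M-V/def2-TZVP//B3LYP-D3(BJ)/def2-SVP in the gas phase.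

Take each hydrogen in turn: how far along are its two bonds at the transition state? H3-O7 and O3-H3 are about equally far along at the transition state. At the transition state, H1-C1 and H1-C4 are about equally far along.

Do the two new bonds change together or one after the other? Along the path H3-O7 and H1-C4 change together.

Past the transition state, look once more at H1 and H3, now with C4 and O7 as their partners: 73% of the way along the stretch of the path in which the bonds change, the electronic energy at B3LYP-D3(BJ)/def2-SVP in the gas phase lies 26.3 kcal/mol above the complex of the two partners; H1-C4 measures 1.13 Å (bond order 0.79), H3-O7 measures 0.99 Å (0.73), H1-C1 measures 1.68 Å (0.12), O3-H3 measures 1.53 Å (0.14).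

From the point at 73% of that stretch the energy has 16.1 kcal/mol yet to fall to the minimum at the product end of the path. The calculation gives a reaction energy of 10.2 kcal/mol in electronic energy between the minima at the two ends of the path at B3LYP-D3(BJ)/def2-SVP in the gas phase.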